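Consider the labelled reactant `CN1[CH2:9][C:4](c2ccc([N+](=O)[O-])cc2)=[C:2](C)[CH2:5]1`. Its five-membered ring carries a methyl group on nitrogen and one carbon-carbon double bond. C9 and C5 are the two methylene carbons beside nitrogen, and each holds one of the reacting hydrogens, H9 on C9 and H5 on C5. C9 is bonded to C4, C5 is bonded to C2, and C4-C2 is the double bond of the ring. C2 bears a methyl group and C4 a 4-nitrophenyl group. The second member, `CN1[CH2:9][C:4](C(F)F)=[C:2](C)[CH2:5]1`, is the same ring with a difluoromethyl group on C4 and nothing else altered.

The reaction as drawn is `CN1[CH2:9][C:4](c2ccc([N+](=O)[O-])cc2)=[C:2](C)[CH2:5]1>>Cn1[cH:9][c:4](-c2ccc([N+](=O)[O-])cc2)[c:2](C)[cH:5]1.[H][H]`. H9 and H5 leave the ring as one molecule of dihydrogen: H9-C9 and C5-H5 break and H9-H5 forms, while C9-C4 and C2-C5 gain double-bond character and C4-C2 drops to a single bond. The varied group sits on C4, an atom that keeps all its neighbours and gives up no hydrogen. C4 stands next to C9, which loses H9, and between C4 and C5 stands C2.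

What does replacing one group by the other do to the barrier? Does the change touch H9-C9, beside the group, in a way that C5-H5, beyond C2, escapes? And where does each member's step end?

On the energies, energies are given in electronic energy at ωB97M-V/def2-TZVP//B3LYP-D3(BJ)/def2-SVP in the gas phase, unless something else is named, and a barrier is counted from the reactant at its lowest located minimum. Between the pair, going from the 4-nitrophenyl member to the difluoromethyl member raises the barrier in electronic energy above the reactant at its lowest located minimum at ωB97M-V/def2-TZVP//B3LYP-D3(BJ)/def2-SVP in the gas phase by 1.4 kcal/mol, from 47.9 kcal/mol to 49.3 kcal/mol.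

To read each member's transition state, note that bond orders are Wiberg bond orders in the IAO basis and charges are IAO charges, at B3LYP-D3(BJ)/def2-SVP. The bond to ask about at the start is H9-C9, next to the varied group, and then C5-H5. Within a member, does one of these two bonds run ahead of the other? C5-H5 and H9-C9 are about equally far along at the transition state of the 4-nitrophenyl member. For the difluoromethyl member, C5-H5 and H9-C9 are about equally far along at the transition state of the difluoromethyl member. H9-H5 and the charges on the reacting atoms are still open. Set side by side, the two members are about the same in the share of its change in bond order that H9-H5 has made, the share of its change in bond order that H9-C9 has made, the share of its change in bond order that C5-H5 has made, the charge on H9, the charge on C9, the charge on C5 and the charge on H5, all at the transition state. On the position of the saddle point along the path, the transition state is central in both members.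

At the end of the step stand the product rings `Cc1cn(C)cc1-c1ccc([N+](=O)[O-])cc1` and `Cc1cn(C)cc1C(F)F`, each beside `[H][H]`. For the two sides of the step, the reaction energy in electronic energy between the separate, relaxed molecules of the two sides at ωB97M-V/def2-TZVP//B3LYP-D3(BJ)/def2-SVP in the gas phase for the 4-nitrophenyl member, 7.2 kcal/mol, and that for the difluoromethyl member, 7.3 kcal/mol, are about the same. Returning to the barriers, the barrier in electronic energy above the reactant at its lowest located minimum at B3LYP-D3(BJ)/def2-SVP in the gas phase for the difluoromethyl member, 46.7 kcal/mol, is higher than that for the 4-nitrophenyl member, 45.3 kcal/mol.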